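Notes to self: the bonds to make in `CC[C:9]#[N+:5][CH2-:1].C[C@@H](Br)[CH:7]=[O:8]>>CC[C:9]1=[N:5][CH2:1][O:8][C@H:7]1[C@@H](C)Br` are C9-C7 and C1-O8. The step drawn here, read from left to right, is a 1,3-dipolar cycloaddition of a nitrile ylide to a carbonyl group.

On the left, `[CH2-:1][N+:5]#[C:9]CC` is the nitrile ylide. Its methylene end C1 carries the formal negative charge and is bonded to N5, which carries the formal positive charge. C9 is the nitrile carbon, and it bears an ethyl group. The partner `C[C@@H](Br)[CH:7]=[O:8]` is an aldehyde. Its carbonyl carbon C7 is double-bonded to O8 and bears one hydrogen and a neighbouring carbon. That neighbour holds bromine, a methyl group and a hydrogen, and is a stereocentre as drawn.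

On the right, `CC[C:9]1=[N:5][CH2:1][O:8][C@H:7]1[C@@H](C)Br` is a single neutral molecule with a five-membered ring that holds one oxygen and one nitrogen. C9-C7 is the new carbon-carbon bond and C1-O8 the new carbon-oxygen bond. No bond is drawn as lost outright, but C7-O8 drops to a single bond. O8 is now the ring oxygen, between C1 and C7. N5 is now an uncharged imine nitrogen, double-bonded to C9. C1 is an uncharged methylene between N5 and O8. C7 is a new stereocentre as drawn, with one hydrogen and the bromoethyl group.

Both levels are run on one set of geometries, from B3LYP-D3(BJ)/def2-SVP; each reaction energy is taken between the separate, relaxed molecules of the two sides; the energies are electronic, in the gas phase. The reaction energy of this step is -59.1 kcal/mol at B3LYP-D3(BJ)/def2-SVP, -65.4 kcal/mol at ωB97M-V/def2-TZVP; the shift is -6.3 kcal/mol. In this class, with 51 steps counted, the shift has its median at -6.0 kcal/mol; -6.5 kcal/mol to -5.2 kcal/mol holds eight of ten; among those counted, this step lies inside that span. For a further step of this class, the class's rule gives its reaction energy at ωB97M-V/def2-TZVP as the one at B3LYP-D3(BJ)/def2-SVP less 6.0 kcal/mol, usually to within 0.8 kcal/mol, that span's farthest reach from its median; it is the shift's spread that the margin measures: how near either level comes to the true value is another matter. On this step: -59.1 kcal/mol less 6.0 kcal/mol gives -65.1 kcal/mol, against -65.4 kcal/mol at ωB97M-V/def2-TZVP; 0.3 kcal/mol apart, inside the margin.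

How often such an estimate holds was counted on some computed cases of the class; for further cases it may hold less often.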